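`[CH2:9]=[NH+:2][CH2-:1].C[C:6]#[C:7]CO`

Five atoms make the ring in which the bonds change: C1, N2 and C9 from one molecule, C6 and C7 from the other, in `[CH2:9]=[NH+:2][CH2-:1].C[C:6]#[C:7]CO>>C[C:6]1=[C:7](CO)[CH2:1][NH:2][CH2:9]1`.

As drawn, from left to right, this step is a 1,3-dipolar cycloaddition of an azomethine ylide to an alkyne.

Left side, for my notes: the ylide `[CH2:9]=[NH+:2][CH2-:1]` is a chain of three heavy atoms. C9 is a methylene end, double-bonded to N2. N2 carries the positive formal charge, and C1, the other methylene end, carries the negative one. Its partner is the alkyne `C[C:6]#[C:7]CO`, with the triple bond between C6 and C7. A methyl group sits on C6 and a hydroxymethyl group on C7. Right side: one molecule, `C[C:6]1=[C:7](CO)[CH2:1][NH:2][CH2:9]1`, a neutral five-membered ring with one nitrogen in it. Two bonds are new there: C9-C6 forms, joining the methylene end to the methyl-bearing carbon, and C1-C7 forms, joining the other methylene end to the carbon with the hydroxymethyl group. C9-N2 drops to a single bond. C6-C7 drops to a double bond. No bond between labelled atoms is gone outright. Both formal charges are gone on the product side.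

A reaction energy here is the product side's energy less the reactant side's, taken between the separate, relaxed molecules of the two sides; everything here is at B3LYP-D3(BJ)/def2-SVP in the gas phase, the geometries and harmonic frequencies too; in this class two molecules become one; free energies are for ideal gases at 298.15 K, each species at 1 atm. This step's reaction energy is -82.1 kcal/mol in electronic energy and -63.1 kcal/mol in free energy: a correction of +19.0 kcal/mol. The entropy term alone comes to +15.0 kcal/mol: the product is one molecule where two moved and turned freely, and that motion is now vibration; the remaining +4.0 kcal/mol of the correction comes from zero-point energy and thermal enthalpy. Taking every class together, over 22,021 computed steps in which two molecules become one, none larger than 28 non-hydrogen atoms, the median correction is +18.1 kcal/mol, four in five from +16.1 kcal/mol to +19.7 kcal/mol; for a similar step of a class not counted here: add 18.1 kcal/mol to its electronic reaction energy; margin 2.0 kcal/mol. That count is mostly of cycloadditions, though, and a whole class of any kind can lie outside its margin, often at about 15 kcal/mol. The 482 steps counted for this class have their median correction at +17.9 kcal/mol, and four in five of the corrections lie between +16.3 kcal/mol and +19.5 kcal/mol; this step's own correction lies inside that range. The reaction energy in free energy of a further step of this class is estimated by its electronic reaction energy plus 17.9 kcal/mol, the margin being 1.6 kcal/mol (how far that range reaches from its median); the margins told here describe the correction's spread, not the reaction energy's accuracy. On this step, by the count of molecules alone, -82.1 kcal/mol plus 18.1 kcal/mol gives -64.0 kcal/mol, 0.9 kcal/mol from the computed -63.1 kcal/mol: inside the count's margin of 2.0 kcal/mol. With the class's median instead, -82.1 kcal/mol plus 17.9 kcal/mol makes -64.2 kcal/mol, 1.1 kcal/mol away from the computed -63.1 kcal/mol, inside the class's margin of 1.6 kcal/mol; here the coarser rule comes nearer.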